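Notes to self, nitrone step. Groups first. In `C/[N+:2]([O-:8])=[CH:6]/c1cccs1`, C6 carries the thiophene ring and a double bond to N2, and N2 carries a methyl group and O8. In `C/[CH:3]=[CH:1]\C=O`, C3 carries a methyl group, C1 carries the formyl group, and the double bond joins C3 and C1.

The whole reaction: `C/[N+:2]([O-:8])=[CH:6]/c1cccs1.C/[CH:3]=[CH:1]\C=O>>C[N:2]1[O:8][C@@H:1](C=O)[C@@H:3](C)[C@@H:6]1c1cccs1`. As drawn, from left to right, this step is a 1,3-dipolar cycloaddition of a nitrone to an alkene.

C6-C3 and O8-C1 form. C6-N2 drops to a single bond, and so does C3-C1. The ring of `C[C@@H:3]1[C@H:1](C=O)[O:8][N:2](C)[C@H:6]1c1cccs1` has five atoms: N2, O8, C1, C3 and C6. The transition state is the endo one, with the formyl group s-cis to the C3-C1 double bond.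

What should the structures alone suggest? The forecaster mistook C6 for the nucleophilic end, which in a nitrone is the oxygen, and reasoned that the alkene would be electrophilic at C3. It thought conjugation with the thiophene ring would help the frontier orbital interaction. It also judged that the thiophene ring and the methyl group on C3 would each carry a cost at the new carbon-carbon bond. The forecaster expected the barrier above the complex to be set by this balance. The forecaster reasoned that turning two pi bonds into two sigma bonds and building a ring would make the step strongly exothermic. It thought the thiophene's lost conjugation with the nitrone and the substituted stereocentres of the product would make it less so.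

Now the energies. What follows is electronic energy at ωB97M-V/def2-TZVP on geometries from B3LYP-D3(BJ)/def2-SVP in the gas phase wherever nothing else is named, with each barrier counted from the complex of the two partners. The saddle point comes out with a barrier of 23.9 kcal/mol in electronic energy above the complex of the two partners at ωB97M-V/def2-TZVP//B3LYP-D3(BJ)/def2-SVP in the gas phase. The blind forecast of 14.5 kcal/mol for the barrier in electronic energy above the complex of the two partners at ωB97M-V/def2-TZVP//B3LYP-D3(BJ)/def2-SVP in the gas phase came out 9.4 kcal/mol too low.

Next, the kind of energy. Zero-point energy is the vibrational energy that a molecule keeps even in its lowest state. With that term in, the climb is a barrier of 24.3 kcal/mol in electronic energy with zero-point energy above the complex of the two partners at ωB97M-V/def2-TZVP//B3LYP-D3(BJ)/def2-SVP in the gas phase. Enthalpy comes next, with a barrier of 23.4 kcal/mol in enthalpy above the complex of the two partners at ωB97M-V/def2-TZVP//B3LYP-D3(BJ)/def2-SVP in the gas phase. Then comes a barrier of 26.4 kcal/mol in free energy (harmonic, 1 atm) above the complex of the two partners at ωB97M-V/def2-TZVP//B3LYP-D3(BJ)/def2-SVP in the gas phase. On the geometry's side, going from electronic energy to free energy (harmonic, 1 atm) at B3LYP-D3(BJ)/def2-SVP in the gas phase raises the barrier, counted from the complex of the two partners, by 2.5 kcal/mol. The Grimme treatment of the low modes gives a barrier of 25.5 kcal/mol in free energy (low modes after Grimme, 1 atm) above the complex of the two partners at ωB97M-V/def2-TZVP//B3LYP-D3(BJ)/def2-SVP in the gas phase. Changing the standard state gives a barrier of 26.4 kcal/mol in free energy (harmonic, 1 M) above the complex of the two partners at ωB97M-V/def2-TZVP//B3LYP-D3(BJ)/def2-SVP in the gas phase. The same change with the Grimme low modes gives a barrier of 25.5 kcal/mol in free energy (low modes after Grimme, 1 M) above the complex of the two partners at ωB97M-V/def2-TZVP//B3LYP-D3(BJ)/def2-SVP in the gas phase.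

Now the level, with the structures left alone. Keeping the structures of the saddle point and of the minima on both sides as B3LYP-D3(BJ)/def2-SVP gave them, the barrier in electronic energy above the complex of the two partners in the gas phase is 22.4 kcal/mol at B3LYP-D3(BJ)/def2-SVP, 23.6 kcal/mol at M06-2X/6-311+G(d,p), 19.1 kcal/mol at PBE0-D3(BJ)/def2-SVP, 21.5 kcal/mol at PBE0-D3(BJ)/def2-TZVP and 23.9 kcal/mol at ωB97M-V/def2-TZVP. Shift by shift, in electronic energy in the gas phase, the change from B3LYP-D3(BJ)/def2-SVP to M06-2X/6-311+G(d,p)//B3LYP-D3(BJ)/def2-SVP raises the barrier, counted from the complex of the two partners, by 1.2 kcal/mol. Next, in electronic energy in the gas phase, the change from B3LYP-D3(BJ)/def2-SVP to PBE0-D3(BJ)/def2-SVP//B3LYP-D3(BJ)/def2-SVP lowers the barrier, counted from the complex of the two partners, by 3.3 kcal/mol. Finally, in electronic energy in the gas phase, the change from B3LYP-D3(BJ)/def2-SVP to PBE0-D3(BJ)/def2-TZVP//B3LYP-D3(BJ)/def2-SVP moves the barrier, counted from the complex of the two partners, by 0.9 kcal/mol, which counts as about the same.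

Where the step leads is the product. The path ends with a reaction energy of -11.9 kcal/mol in electronic energy between the minima at the two ends of the path at ωB97M-V/def2-TZVP//B3LYP-D3(BJ)/def2-SVP in the gas phase. The same path also has a reaction energy of -0.7 kcal/mol in electronic energy between the minima at the two ends of the path at B3LYP-D3(BJ)/def2-SVP in the gas phase. The blind forecast of -26.0 kcal/mol for the reaction energy in electronic energy between the minima at the two ends of the path at ωB97M-V/def2-TZVP//B3LYP-D3(BJ)/def2-SVP in the gas phase came out 14.1 kcal/mol too low.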